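`CC(C)[C@@H:9]([CH:3]=[CH2:1])[N+:4](C)(C)[O-:5]`

What does exchanging the isopropyl group on C9 for a phenyl group do to the barrier of this rearrangement, and what changes at the transition state?

The isopropyl member is drawn as `CC(C)[C@@H:9]([CH:3]=[CH2:1])[N+:4](C)(C)[O-:5]>>CC(C)/[CH:9]=[CH:3]\[CH2:1][O:5][N:4](C)C`, and the phenyl member starts from `[CH2:1]=[CH:3][C@H:9](c1ccccc1)[N+:4](C)(C)[O-:5]`. In both reactants C9 carries the varied group, a hydrogen, the vinyl carbon C3 and the nitrogen N4. N4 also bears two methyl groups and the oxide oxygen O5; N4 has a formal positive charge and O5 a formal negative one. C1 is the methylene end of the vinyl group. In the drawn products C1-O5 forms and C9-N4 breaks, while C1-C3 drops to a single bond and C3-C9 rises to a double bond. The varied group sits directly on C9, an atom that loses a bond. Nothing else differs between the two molecules.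

The forecaster reasoned that a phenyl group on C9 would stabilise the developing character of that carbon by conjugation. It reasoned that the forming C3-C9 double bond would be brought into conjugation with the ring. The forecaster expected an isopropyl group to offer no such conjugative gain. The forecaster judged the decisive difference to be electronic. The forecaster concluded that the phenyl member would have the lower barrier, and it guessed the size of the gap between the two members.

Unless the sentence names something else, read every energy as electronic energy at ωB97M-V/def2-TZVP on geometries from B3LYP-D3(BJ)/def2-SVP in the gas phase and every barrier as measured from the reactant at its lowest located minimum. The blind forecast that the phenyl member would have the lower barrier holds: the barrier in electronic energy above the reactant at its lowest located minimum at ωB97M-V/def2-TZVP//B3LYP-D3(BJ)/def2-SVP in the gas phase for the isopropyl member, 25.3 kcal/mol, is higher than that for the phenyl member, 22.9 kcal/mol. For the size of the gap, the blind forecast of 3.0 kcal/mol for the gap by which the phenyl member would lie below the other, both barriers taken in electronic energy above the reactant at its lowest located minimum at ωB97M-V/def2-TZVP//B3LYP-D3(BJ)/def2-SVP in the gas phase, came out 0.6 kcal/mol too large, which counts as a hit. In the calculation, the barrier in electronic energy above the reactant at its lowest located minimum at ωB97M-V/def2-TZVP//B3LYP-D3(BJ)/def2-SVP in the gas phase of the phenyl member lies 2.4 kcal/mol below that of the isopropyl member.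

The transition states can now be read bond by bond, beginning at the carbon that carries the varied group. Charges are IAO charges and bond orders are Wiberg bond orders in the IAO basis, at B3LYP-D3(BJ)/def2-SVP. Along the path, the transition state is early in both members. The two members are about the same in the share of its change in bond order that C9-N4 has made, the charge on C9 and the charge on O5, all at the transition state.

The forming bond at the other end of the chain is the next one to look at. The share of its change in bond order that C1-O5 has made at the transition state of the isopropyl member, 22%, is larger than that at the transition state of the phenyl member, 13%. Within each member, at the transition state of the isopropyl member, C9-N4 is further along than C1-O5, and at the transition state of the phenyl member, C1-O5 is less advanced than C9-N4.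

The charges on C1 and N4 come next. The charge on C1 at the transition state of the phenyl member, -0.24 e, is more negative than that at the transition state of the isopropyl member, -0.21 e, and the charge on N4 at the transition state of the isopropyl member, 0.18 e, is more negative than that at the transition state of the phenyl member, 0.21 e.

At the end of the step, the reaction energy in electronic energy between the reactant and the product, each at its lowest located minimum at ωB97M-V/def2-TZVP//B3LYP-D3(BJ)/def2-SVP in the gas phase for the isopropyl member, -14.2 kcal/mol, is lower than that for the phenyl member, -13.0 kcal/mol. One last comparison returns to the barriers: the barrier in electronic energy above the reactant at its lowest located minimum at B3LYP-D3(BJ)/def2-SVP in the gas phase for the isopropyl member, 15.0 kcal/mol, is higher than that for the phenyl member, 11.2 kcal/mol.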